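What is the barrier of the step below, and which numbers can that one word stand for?

In `C[O-:9].C[N+:3](C)(C)[CH3:8]>>C[O:9][CH3:8].C[N:3](C)C`, O9-C8 has to form and C8-N3 has to break. On the left O9 carries a negative charge and N3 a positive charge; on the right both atoms are neutral. C8 is the methyl carbon that changes partners, while N3 keeps three further methyl groups and O9 keeps one. The step drawn here, read from left to right, is a bimolecular nucleophilic substitution at an onium salt by an anion.

Three things are open. How high is the saddle point between the two sides? Does one number describe it once zero-point energy, enthalpy, free energy, low modes and the standard state enter? What do other levels of theory give on the same geometries?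

The height comes first, and it needs a convention. Unless the sentence names something else, read every energy as electronic energy at ωB97M-V/def2-TZVP on geometries from B3LYP-D3(BJ)/ma-def2-SVP (with p functions on hydrogen) in a conductor-like polarizable continuum model of acetonitrile and every barrier as measured from the separated molecules; the geometries were optimised in that medium too. The calculation finds a barrier of 12.5 kcal/mol at ωB97M-V/def2-TZVP//B3LYP-D3(BJ)/ma-def2-SVP (with p functions on hydrogen) in a conductor-like polarizable continuum model of acetonitrile, in electronic energy, above the separated molecules for this change of partners at C8.

Zero-point energy is the first term to enter, and with it the step has a barrier of 11.9 kcal/mol at ωB97M-V/def2-TZVP//B3LYP-D3(BJ)/ma-def2-SVP (with p functions on hydrogen) in a conductor-like polarizable continuum model of acetonitrile, in electronic energy with zero-point energy, above the separated molecules. Enthalpy comes next, with a barrier of 12.1 kcal/mol at ωB97M-V/def2-TZVP//B3LYP-D3(BJ)/ma-def2-SVP (with p functions on hydrogen) in a conductor-like polarizable continuum model of acetonitrile, in enthalpy, above the separated molecules. Free energy is the next kind, and here the step has a barrier of 19.4 kcal/mol at ωB97M-V/def2-TZVP//B3LYP-D3(BJ)/ma-def2-SVP (with p functions on hydrogen) in a conductor-like polarizable continuum model of acetonitrile, in free energy (harmonic, 1 atm), above the separated molecules.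

The treatment of low modes after Grimme places the entropy of each vibration between that of a harmonic oscillator and that of a free rotor, the closer to the rotor the softer the vibration, and leaves zero-point energy and enthalpy harmonic. With that treatment the step has a barrier of 20.0 kcal/mol at ωB97M-V/def2-TZVP//B3LYP-D3(BJ)/ma-def2-SVP (with p functions on hydrogen) in a conductor-like polarizable continuum model of acetonitrile, in free energy (low modes after Grimme, 1 atm), above the separated molecules.

The standard state is the last choice among the kinds of energy. With harmonic vibrations the step has a barrier of 17.5 kcal/mol at ωB97M-V/def2-TZVP//B3LYP-D3(BJ)/ma-def2-SVP (with p functions on hydrogen) in a conductor-like polarizable continuum model of acetonitrile, in free energy (harmonic, 1 M), above the separated molecules. With the low modes after Grimme the same choice leaves a barrier of 18.1 kcal/mol at ωB97M-V/def2-TZVP//B3LYP-D3(BJ)/ma-def2-SVP (with p functions on hydrogen) in a conductor-like polarizable continuum model of acetonitrile, in free energy (low modes after Grimme, 1 M), above the separated molecules.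

The geometries now stay fixed and only the level of the energy changes. Side by side, the barrier in electronic energy above the separated molecules in a conductor-like polarizable continuum model of acetonitrile, always with the saddle point and the minima on both sides as optimised at B3LYP-D3(BJ)/ma-def2-SVP (with p functions on hydrogen), comes to 13.8 kcal/mol at B3LYP-D3(BJ)/ma-def2-SVP (with p functions on hydrogen), 11.0 kcal/mol at PBE0-D3(BJ)/def2-TZVP, 14.3 kcal/mol at ωB97X-D/def2-TZVP and 12.5 kcal/mol at ωB97M-V/def2-TZVP.

The last point is where the step leads. The step has a -16.8 kcal/mol reaction energy at B3LYP-D3(BJ)/ma-def2-SVP (with p functions on hydrogen) in a conductor-like polarizable continuum model of acetonitrile, in electronic energy, between the minima at the two ends of the path. It shows a -18.9 kcal/mol reaction energy at ωB97M-V/def2-TZVP//B3LYP-D3(BJ)/ma-def2-SVP (with p functions on hydrogen) in a conductor-like polarizable continuum model of acetonitrile, in electronic energy, between the minima at the two ends of the path.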